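`O=[C:1]=[CH2:6].COC[C:3]#[CH:8]`

The bonds to make and to undo run between the carbons C1, C6, C3 and C8 of this reaction: `O=[C:1]=[CH2:6].COC[C:3]#[CH:8]>>COC[C:3]1=[CH:8][C:1](=O)[CH2:6]1`. The step drawn here, read from left to right, is a [2+2] cycloaddition of a ketene with an alkyne to a cyclobutenone.

On the left stand two molecules. The ketene `[CH2:6]=[C:1]=O` supplies C6, its methylene end with two hydrogens, and C1, its carbonyl carbon. The alkyne `[CH:8]#[C:3]COC` supplies C3 and C8. C3 is the inner alkyne carbon and bears the methoxymethyl group. C8 is the terminal alkyne carbon and bears one hydrogen. On the right stands one molecule, `COC[C:3]1=[CH:8][C:1](=O)[CH2:6]1`, a ketone with a four-membered ring. C6-C3 forms, joining the methylene end of the ketene to the substituted alkyne carbon. C1-C8 is the other new bond, joining the carbonyl carbon to the terminal alkyne carbon. C6-C1 drops to a single bond. C8-C3 is triple on the left and double on the right, where it is the double bond of the ring.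

In this class two molecules become one; energies, geometries and harmonic frequencies alike come from B3LYP-D3(BJ)/def2-SVP, gas phase; a reaction energy here is the product side's energy less the reactant side's, taken between the separate, relaxed molecules of the two sides. This step has an electronic reaction energy of -43.4 kcal/mol; with zero-point energy it stands at -38.3 kcal/mol: a correction of +5.1 kcal/mol. Zero-point energy is what vibrations hold even at absolute zero; two molecules end as one, so free motion has turned into further vibrations, and the product side holds more zero-point energy. Taking every class together, over 22,029 computed steps in which two molecules become one, none larger than 28 non-hydrogen atoms, the corrections have their median at +4.5 kcal/mol; +3.4 kcal/mol to +5.6 kcal/mol holds four in five; where no class is known, add 4.5 kcal/mol to the electronic reaction energy and keep a margin of 1.1 kcal/mol. That count is mostly of cycloadditions, though, and a whole class of any kind can lie outside its margin. Set apart as this class, 76 counted steps show a median correction of +4.0 kcal/mol, with +3.5 kcal/mol to +5.2 kcal/mol for four in five; the step told here stands inside that range. To estimate the reaction energy with zero-point energy of a further step of this class, add 4.0 kcal/mol to its electronic reaction energy and allow 1.2 kcal/mol (how far that range reaches from its median); the two margins come from how far the corrections scatter; the error of the level itself is in neither. On this step, by the count of molecules alone, -43.4 kcal/mol plus 4.5 kcal/mol gives -38.9 kcal/mol, 0.6 kcal/mol from the computed -38.3 kcal/mol: inside the count's margin of 1.1 kcal/mol. By the class's median, -43.4 kcal/mol plus 4.0 kcal/mol, the estimate for this step is -39.4 kcal/mol: a gap of 1.1 kcal/mol to the computed -38.3 kcal/mol, inside the class's margin of 1.2 kcal/mol; of the two the rule by the count of molecules lands nearer.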